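Which groups sit on and next to the reacting atoms of `CCS[C@H]1C[C@@H:9]2[CH:3]=[N:5][C@@:2]1(C)[N:6]=[N:1]2>>CCS[C@H]1C[CH:9]=[CH:3][N:5]=[C:2]1C.[N:1]#[N:6]`? C2 bears a methyl group, C9 and C3 each bear a hydrogen atom, and the ring neighbour of C2 is a carbon that bears an ethylthio group. A methylene group joins that carbon to C9.

As drawn, from left to right, this step is a retro-Diels-Alder loss of dinitrogen from the bicyclic adduct of an azine and an alkene.

What is the molecule on the left? It is one bicyclic molecule with two bridgehead carbons, C2 and C9. Three bridges of two atoms each link them: N6 and N1, joined by a double bond; N5 and C3, joined by a double bond; and the carbon with the ethylthio group together with the methylene group.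

What stands on the right? There are two separate molecules. One is dinitrogen, `[N:1]#[N:6]`, built from N1 and N6 with a triple bond between them. The other is `CCS[C@H]1CC=CN=C1C`, a single ring of six members: five carbons and one nitrogen.

Which bonds are gone, and which are new? C2-N6 breaks, and N1-C9 breaks. C2-N5 rises to a double bond. C9-C3 rises to a double bond. C3-N5 drops to a single bond.

All energies are electronic energies in the gas phase; only the level of the energy changes: the geometries are those of B3LYP-D3(BJ)/def2-SVP; a reaction energy is the difference between the separate, relaxed molecules of the two sides.

For this step the calculation gives a reaction energy of -33.9 kcal/mol at B3LYP-D3(BJ)/def2-SVP and of -35.7 kcal/mol at ωB97M-V/def2-TZVP: the reaction energy shifts by -1.8 kcal/mol.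

Among the 538 steps counted for this class, the same change of level shifts the reaction energy by -3.1 kcal/mol in the median, by -3.6 kcal/mol to -2.4 kcal/mol in eight of ten; among those counted, this step lies over that span.

On a further step of the class, the class's rule gives its reaction energy at ωB97M-V/def2-TZVP as the one at B3LYP-D3(BJ)/def2-SVP less 3.1 kcal/mol, allowing 0.7 kcal/mol, as far as that span reaches from the median; it is the shift's spread that the margin measures: how near either level comes to the true value is another matter.

This step by the rule: -33.9 kcal/mol less 3.1 kcal/mol comes to -37.0 kcal/mol, against -35.7 kcal/mol at ωB97M-V/def2-TZVP; the difference, 1.3 kcal/mol, is outside the margin.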